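`C/[C:5](=[CH:4]/[C:3](C1CCCC1)=[O:1])[O:8][CH:9]=O`

Left-hand molecule, group by group: C5 carries a methyl group and the ester oxygen O8, C3 carries a cyclopentyl ring and the ketone oxygen O1, and C4 between them carries one hydrogen. The step as drawn: `C/[C:5](=[CH:4]/[C:3](C1CCCC1)=[O:1])[O:8][CH:9]=O>>C[C:5](/[CH:4]=[C:3](/C1CCCC1)[O:1][CH:9]=O)=[O:8]`. The step drawn here, read from left to right, is a 1,5-shift of an acyl group between the two oxygens of an enol ester of a 1,3-dicarbonyl compound.

Read along the labelled atoms of the reactant, the chain runs O1, C3, C4, C5, O8, C9. O1 is double-bonded to C3, C3 is single-bonded to C4, C4 is double-bonded to C5, C5 is single-bonded to O8, and O8 is single-bonded to C9. C9 is a formyl carbon: besides O8 it bears one hydrogen and another, unlabelled oxygen by a double bond. That hydrogen and that oxygen stay on C9 on both sides of the arrow. The methyl group stays on C5, the hydrogen stays on C4, and the cyclopentyl ring stays on C3. That ring has five carbons, none labelled. Neither side carries a formal charge.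

O8-C9 breaks and O1-C9 forms, which hands the formyl group from one oxygen to the other. Along the chain between those two oxygens, the drawn bond orders change: O1-C3 drops to a single bond, C3-C4 rises to a double bond, C4-C5 drops to a single bond, and C5-O8 rises to a double bond. What is new in the product `C[C:5](=[O:8])/[CH:4]=[C:3](\[O:1][CH:9]=O)C1CCCC1`: an ester oxygen O1 on C3 and a ketone at C5, with the carbon-carbon double bond now between C3 and C4.

Geometries from B3LYP-D3(BJ)/def2-SVP; on them electronic energies in the gas phase, barriers from the reactant at its lowest located minimum. Between B3LYP/def2-SVP and B3LYP-D3(BJ)/def2-SVP this step's barrier moves by -0.2 kcal/mol: from 12.3 kcal/mol to 12.1 kcal/mol. Eight of ten of the 160 steps of its class computed alike show a move between -1.7 kcal/mol and +0.3 kcal/mol, with a median of -0.1 kcal/mol: this step lies inside that span. Between B3LYP/def2-SVP and B3LYP-D3(BJ)/def2-SVP the class's median move is small, -0.1 kcal/mol: on a next step of this class computed alike it is the allowance that counts: 1.6 kcal/mol around the barrier at B3LYP/def2-SVP with the median added, as in eight of ten or more of these steps. For this step the sum is 12.2 kcal/mol and the barrier at B3LYP-D3(BJ)/def2-SVP 12.1 kcal/mol: 0.1 kcal/mol apart, within the allowance.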